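Bonds to make and break in `N#Cc1cccc([C@H:4]2[CH:2]=[CH:3][CH2:9][S@@:5](=O)[O:1]2)c1>>N#Cc1cccc(/[CH:4]=[CH:2]\[CH:3]=[CH2:9])c1.O=[S:5]=[O:1]`: C9-S5 and C4-O1 break, and no atom pair that stands apart on the left gets joined on the right.

As drawn, from left to right, this step is a retro-hetero-Diels-Alder loss of sulfur dioxide from a sultine to a diene.

Left side, one molecule: the sultine `N#Cc1cccc([C@H:4]2[CH:2]=[CH:3][CH2:9][S@@:5](=O)[O:1]2)c1`, a six-membered ring running C4, C2, C3, C9, S5, O1 and back to C4. S5 is bonded to C9 and O1 in the ring and has a second oxygen outside the ring, joined by a double bond. O1 is the ring oxygen between S5 and C4. C4 has one hydrogen and a phenyl ring, with a cyano group meta to the point of attachment. C2 and C3 are the double bond of the ring, with one hydrogen each. C9 is a methylene between C3 and S5. C4 and S5 are stereocentres as drawn.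

Right side, two separate molecules. The diene `[CH2:9]=[CH:3]/[CH:2]=[CH:4]\c1cccc(C#N)c1` is an open chain C4, C2, C3, C9, with the cyanophenyl group on C4 and C9 as a methylene end. The other product is sulfur dioxide, `O=[S:5]=[O:1]`, made of S5, O1 and the outer oxygen.

Now the bonds between atoms that stay joined. C2-C4 rises to a double bond, drawn cis, with the phenyl ring and C3 on the same side. C9-C3 rises to a double bond. C3-C2 drops to a single bond. O1-S5 rises to a double bond. The right side has neither stereocentre.

By reaction energy is meant the difference between the separate, relaxed molecules of the two sides; electronic energies in the gas phase are used throughout; the geometries come from B3LYP-D3(BJ)/def2-SVP and stay the same at both levels.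

From B3LYP-D3(BJ)/def2-SVP to B3LYP-D3(BJ)/def2-TZVP this step's reaction energy goes from 10.4 kcal/mol to -0.9 kcal/mol, a shift of -11.3 kcal/mol; the two levels give the reaction energy opposite signs.

In this class, with 326 steps counted, the same change of level shifts the reaction energy by -10.8 kcal/mol in the median, by -11.6 kcal/mol to -10.1 kcal/mol in eight of ten; among those counted, this step lies inside that span.

On a further step of the class, its reaction energy at B3LYP-D3(BJ)/def2-SVP less 10.8 kcal/mol stands for the one at B3LYP-D3(BJ)/def2-TZVP, usually to within 0.8 kcal/mol, as far as that span reaches from the median; that margin is on the change of level alone.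

On this step: 10.4 kcal/mol less 10.8 kcal/mol gives -0.4 kcal/mol, where B3LYP-D3(BJ)/def2-TZVP gives -0.9 kcal/mol, a gap of 0.5 kcal/mol, inside the margin.

How often such an estimate holds was counted on some computed cases of the class; for further cases it may hold less often.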